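`CO/[CH:4]=[CH:3]/[CH:1]=[CH2:2].O=C/[CH:5]=[CH:7]/C(F)(F)F`

Notes to self on what "the barrier" means for this cycloaddition. The ring in which everything happens has six atoms: C2, C1, C3, C4, C7 and C5. Four of them come from the diene `[CH2:2]=[CH:1]/[CH:3]=[CH:4]/OC`, which carries a methoxy group on C4. The other two, C5 and C7, come from the alkene `O=C/[CH:5]=[CH:7]/C(F)(F)F`, with the aldehyde group on C5 and the trifluoromethyl group on C7. With labels the whole step is `CO/[CH:4]=[CH:3]/[CH:1]=[CH2:2].O=C/[CH:5]=[CH:7]/C(F)(F)F>>CO[C@@H:4]1[CH:3]=[CH:1][CH2:2][C@@H:5](C=O)[C@@H:7]1C(F)(F)F`.

Reading the drawn structures: C2-C5 forms and C4-C7 forms, which closes a cyclohexene. C2-C1 drops to a single bond, C3-C4 drops to a single bond, C5-C7 drops to a single bond, and C1-C3 rises to a double bond. The diene reacts s-cis and the saddle point treated here is the exo one.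

So there is one saddle point. How high does it lie? Counted from where? And how does the answer depend on the level used for the energy and on the medium?

Convention before any number: unless something else is named, an energy here is an electronic energy at ωB97M-V/def2-TZVP on geometries from B3LYP-D3(BJ)/def2-SVP in the gas phase, and a barrier is counted from the separated molecules. With that zero, the climb comes out as a barrier of 15.5 kcal/mol in electronic energy above the separated molecules at ωB97M-V/def2-TZVP//B3LYP-D3(BJ)/def2-SVP in the gas phase.

Next, the starting point of the count. The two partners can meet in a complex on the way to the saddle point, and that complex is a zero of its own. From there the calculation finds a barrier of 15.6 kcal/mol in electronic energy above the complex of the two partners at ωB97M-V/def2-TZVP//B3LYP-D3(BJ)/def2-SVP in the gas phase. At the level of the geometries, counted from the complex of the two partners the barrier in electronic energy at B3LYP-D3(BJ)/def2-SVP in the gas phase is 3.5 kcal/mol higher than counted from the separated molecules. The depth of the complex is no sharp number here: in a double-zeta basis close partners borrow each other's basis functions, and that lowers both the complex and the transition state by a few kcal/mol against the separated molecules.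

Now the level, with the geometries left untouched: keeping the structures of the saddle point and of the minima on both sides as B3LYP-D3(BJ)/def2-SVP gave them, the barrier in electronic energy above the separated molecules in the gas phase is 7.7 kcal/mol at B3LYP-D3(BJ)/def2-SVP, 19.0 kcal/mol at B3LYP/6-31G(d), 13.4 kcal/mol at B3LYP-D3(BJ)/def2-TZVP, 17.4 kcal/mol at ωB97X-D/def2-TZVP and 15.5 kcal/mol at ωB97M-V/def2-TZVP. Written as shifts against the geometry's own level: set against B3LYP-D3(BJ)/def2-SVP, B3LYP-D3(BJ)/def2-TZVP//B3LYP-D3(BJ)/def2-SVP raises the barrier, counted from the separated molecules, by 5.7 kcal/mol, both in electronic energy in the gas phase. With another functional, set against B3LYP-D3(BJ)/def2-SVP, ωB97X-D/def2-TZVP//B3LYP-D3(BJ)/def2-SVP raises the barrier, counted from the separated molecules, by 9.6 kcal/mol, both in electronic energy in the gas phase. And for the remaining one, set against B3LYP-D3(BJ)/def2-SVP, B3LYP/6-31G(d)//B3LYP-D3(BJ)/def2-SVP raises the barrier, counted from the separated molecules, by 11.2 kcal/mol, both in electronic energy in the gas phase.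

Last, the medium, two continuum models for each of two solvents. For toluene, going from the gas phase to a conductor-like polarizable continuum model of toluene at B3LYP-D3(BJ)/def2-SVP, in electronic energy, moves the barrier, counted from the separated molecules, by 0.7 kcal/mol, which counts as about the same, and going from the gas phase to the SMD (solvation model based on density) continuum model of toluene at B3LYP-D3(BJ)/def2-SVP, in electronic energy, moves the barrier, counted from the separated molecules, by 0.8 kcal/mol, which counts as about the same. For acetonitrile, going from the gas phase to a conductor-like polarizable continuum model of acetonitrile at B3LYP-D3(BJ)/def2-SVP, in electronic energy, raises the barrier, counted from the separated molecules, by 1.3 kcal/mol, and going from the gas phase to the SMD (solvation model based on density) continuum model of acetonitrile at B3LYP-D3(BJ)/def2-SVP, in electronic energy, raises the barrier, counted from the separated molecules, by 1.2 kcal/mol.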